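Question: for the step `C[C@H:8]([C:5](=O)[O:4]O)[NH2:1]>>C[C@H:8]([O:4]O)[C:5](=O)[NH2:1]`, how high is the barrier and what does the transition state look like?

The forecaster saw the two structures, the bonds that change, the level and the medium, and it saw no number of the calculation. In the reactant, C8 carries the methyl group, the amino nitrogen N1 and the carbonyl carbon C5, while C5 carries the peroxy oxygen O4. In the product, O4 stands on C8 with its hydroperoxy group, and N1 stands on C5 in an amide group. Two bonds form, C5-N1 and C8-O4, and two break, C5-O4 and C8-N1. The amino group and the peroxy oxygen thus trade places between two neighbouring carbons.

The forecaster pictured N1 and O4 both bridging the carbon-carbon bond. It reasoned that this doubly bridged arrangement would be electronically poor. The amine nitrogen would have to attack a carbonyl carbon while that carbon lost O4. The forecaster expected the peroxy oxygen to be a weak nucleophile that must attack a saturated carbon while that carbon lost N1. The barrier should therefore lie above typical pericyclic and substitution values. It expected the new amide group to make the step clearly exothermic. That should pull the transition state toward the reactant. The forecaster judged that four bonds changing at once would keep the geometry balanced, so it concluded that the transition state would be central. It reasoned that attack on a carbonyl carbon would begin at long range, so C5-N1 should be long but clearly engaged. The forecaster expected C8-N1 to be stretched, with N1 bridging both carbons nearly symmetrically.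

Now the calculation. The reacting atoms form a ring of four atoms at the transition state, which has a single imaginary frequency of 301i cm-1. The path has a single stage.

Take the new amide link. The computed product has C5-N1 measuring 1.36 Å at the product end of the path. The optimised transition state has C5-N1 measuring 1.45 Å at the transition state. The forecast of 1.95 Å for C5-N1 came out 0.50 Å too long.

The breaking bond at the methyl-bearing carbon comes next, with C8-N1 measuring 1.47 Å at the reactant end of the path. The saddle geometry has C8-N1 measuring 2.28 Å at the transition state. The forecast of 2.05 Å for C8-N1 came out 0.23 Å too short.

O4 starts on C5, with C5-O4 measuring 1.36 Å at the reactant end of the path, and ends on C8, with C8-O4 measuring 1.42 Å at the product end of the path. For the two bonds at O4 in the saddle geometry, C5-O4 at the transition state, 1.58 Å, is shorter than C8-O4, 2.29 Å.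

How far has each bond come? By bond order is meant the Wiberg bond order in the IAO basis, by charge the IAO charge, at B3LYP-D3(BJ)/def2-SVP. The optimised structure holds C5-N1 with a bond order of 0.92 at the transition state and C8-N1 with a bond order of 0.29. Beside them stand C5-O4 with a bond order of 0.62 and C8-O4 with a bond order of 0.18. Turning these into progress, C5-N1 has made 74% of its change in bond order, and C8-N1 has made 72% of its change in bond order. For the oxygen bonds, C5-O4 has made 43% of its change in bond order, and C8-O4 has made 16% of its change in bond order. The four forming and breaking bonds have made 51% of their change in bond order on average. The blind forecast that the transition state would be central holds: the transition state is central.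

What remains is the height of the step. Barriers are counted from the minimum at the reactant end of the path; unless something else is named they are given in electronic energy, in the gas phase, at ωB97M-V/def2-TZVP//B3LYP-D3(BJ)/def2-SVP. The calculation gives an 84.0 kcal/mol barrier in electronic energy above the minimum at the reactant end of the path at ωB97M-V/def2-TZVP//B3LYP-D3(BJ)/def2-SVP in the gas phase. The blind forecast of 68.0 kcal/mol for the barrier in electronic energy above the minimum at the reactant end of the path at ωB97M-V/def2-TZVP//B3LYP-D3(BJ)/def2-SVP in the gas phase came out 16.0 kcal/mol too low.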